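`C[Si-:7](C)[S@@H+:6]CCc1cc(F)cc(F)c1>>C[SiH:7](C)[S:6]CCc1cc(F)cc(F)c1`

`C[Si-:7](C)[S@H+:6]CCc1ccc(Cl)cc1>>C[SiH:7](C)[S:6]CCc1ccc(Cl)cc1`

Read from left to right, both reactions drawn here are of one class: each is a shift of a hydrogen from sulfur to silicon in the Lewis adduct of a silylene with a single thiol molecule, the second half of the insertion into the S-H bond, computed in the gas phase.

In both reactions the reacting core is the same: silicon atom Si7 carries two methyl groups and is bonded to sulfur atom S6, and S6 carries hydrogen H6 and a carbon chain. As drawn, each reactant has a formal negative charge on Si7 and a formal positive charge on S6. In each reaction the Si7-H6 bond forms and the S6-H6 bond breaks, while a single line joins Si7 and S6 on both sides of the arrow. The chain consists of two methylene groups and ends in a benzene ring, and this aryl end is the one group that differs. The 3,5-difluorophenyl member has fluorine atoms on the two ring carbons meta to the chain; the 4-chlorophenyl member has a chlorine atom on the ring carbon para to it. This group sits on neither a reacting atom nor a neighbour of one: two methylene carbons separate the ring from S6. Each product is an uncharged molecule in which Si7 bears its two methyl groups, the former H6 and S6, and S6 bears Si7 and the chain with its aryl end.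

For either member a barrier is the height above the reactant at its lowest located minimum; the geometries come from B3LYP-D3(BJ)/def2-SVP for both kinds of energy, the harmonic frequencies from the same level; the numbers compared are barriers at B3LYP-D3(BJ)/def2-SVP in the gas phase; which barrier is the lower is said only for gaps over 1.0 kcal/mol; to get the zero-point-corrected energy, the harmonic vibrations' zero-point energy is added to the electronic energy. In electronic energy the calculation gives 8.4 kcal/mol for the 3,5-difluorophenyl member and 9.6 kcal/mol for the 4-chlorophenyl member; between the two lies a gap of 1.2 kcal/mol, the 3,5-difluorophenyl member being the lower. For the 3,5-difluorophenyl member the barrier in the zero-point-corrected energy is 6.3 kcal/mol, for the 4-chlorophenyl member it is 7.4 kcal/mol, a gap of 1.1 kcal/mol with the 3,5-difluorophenyl member as the lower. The barriers move by -2.1 kcal/mol for the 3,5-difluorophenyl member and by -2.2 kcal/mol for the 4-chlorophenyl member between electronic energy and the zero-point-corrected energy: the gap (the 4-chlorophenyl member's barrier less the 3,5-difluorophenyl member's) goes from +1.2 kcal/mol to +1.1 kcal/mol and so moves by 0.1 kcal/mol. Over 123 counted pairs, made of 117 reactions of this class, a single barrier moves by a median of 2.3 kcal/mol, the gap of a pair by a median of 0.1 kcal/mol, signs left aside; eight of ten gaps stay within 0.2 kcal/mol; of the 50 pairs with a called gap in electronic energy the order is the same in the zero-point-corrected energy for 49, the other way round for none and too close to call for 1; this pair is among those counted. As for a further pair of this class, the gap in electronic energy stands for the gap in the zero-point-corrected energy, give or take 0.2 kcal/mol in eight cases of ten; against a gap's 0.1 kcal/mol, a barrier's own median move is 2.3 kcal/mol: twice as much or more; how true the harmonic treatment is lies outside these numbers. For this pair the gap's move is 0.1 kcal/mol: within the 0.2 kcal/mol that covers eight cases of ten; the order of the two holds, with the 3,5-difluorophenyl member the lower in electronic energy as in the zero-point-corrected energy.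

How often such an estimate holds was counted on some computed cases of the class; for further cases it may hold less often.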